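The azide `Fc1ccc([N:4]=[N+:6]=[N-:9])cc1` carries a para-fluorophenyl ring on N4, with N6 in the middle and N9 at the free end. The alkyne `CC(C)[C:3]#[C:8]C` has two different groups on its triple bond: an isopropyl group on C3 and a methyl group on C8. The reaction as drawn is `Fc1ccc([N:4]=[N+:6]=[N-:9])cc1.CC(C)[C:3]#[C:8]C>>CC(C)[c:3]1[n:4](-c2ccc(F)cc2)[n:6][n:9][c:8]1C`.

As drawn, from left to right, this step is a 1,3-dipolar cycloaddition of an azide to an alkyne.

Two new bonds form, N4-C3 and N9-C8. The product has a five-membered ring made of C3, N4, N6, N9 and C8. In that ring the fluorophenyl group on N4 and the isopropyl group on C3 stand on neighbouring atoms, and the methyl group stays on C8.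

The saddle point, where the reacting atoms form a ring of five atoms, and the minima on both sides were optimised at B3LYP-D3(BJ)/def2-SVP in the gas phase. Every other level here is a single point on those structures. A synthetic chemist reading this wants a figure for the barrier. How high is it at each level? And what does each level give for the whole step?

Unless the sentence names something else, read every energy as electronic energy at B3LYP-D3(BJ)/def2-SVP in the gas phase and every barrier as measured from the separated molecules. On that footing, the calculation gives a 14.5 kcal/mol barrier at B3LYP-D3(BJ)/def2-SVP in the gas phase, in electronic energy, above the separated molecules. The single point that keeps the functional and swaps the basis set returns a 12.6 kcal/mol barrier at B3LYP-D3(BJ)/6-31G(d)//B3LYP-D3(BJ)/def2-SVP in the gas phase, in electronic energy, above the separated molecules. Swapping the functional on the original basis set, one single point returns a 15.0 kcal/mol barrier at PBE0-D3(BJ)/def2-SVP//B3LYP-D3(BJ)/def2-SVP in the gas phase, in electronic energy, above the separated molecules and another returns an 18.9 kcal/mol barrier at ωB97X-D/def2-SVP//B3LYP-D3(BJ)/def2-SVP in the gas phase, in electronic energy, above the separated molecules. On a third basis set, the calculation has a 19.6 kcal/mol barrier at ωB97X-D/6-311+G(d,p)//B3LYP-D3(BJ)/def2-SVP in the gas phase, in electronic energy, above the separated molecules and a 20.5 kcal/mol barrier at M06-2X/6-311+G(d,p)//B3LYP-D3(BJ)/def2-SVP in the gas phase, in electronic energy, above the separated molecules.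

Now the whole step, from the two starting molecules to the finished ring. The calculation puts it at a -68.1 kcal/mol reaction energy at B3LYP-D3(BJ)/def2-SVP in the gas phase, in electronic energy, between the separate, relaxed molecules of the two sides. The single points, in the same sequence, open with a -70.3 kcal/mol reaction energy at B3LYP-D3(BJ)/6-31G(d)//B3LYP-D3(BJ)/def2-SVP in the gas phase, in electronic energy, between the separate, relaxed molecules of the two sides and a -76.7 kcal/mol reaction energy at PBE0-D3(BJ)/def2-SVP//B3LYP-D3(BJ)/def2-SVP in the gas phase, in electronic energy, between the separate, relaxed molecules of the two sides. Then come a -75.7 kcal/mol reaction energy at ωB97X-D/def2-SVP//B3LYP-D3(BJ)/def2-SVP in the gas phase, in electronic energy, between the separate, relaxed molecules of the two sides and a -71.4 kcal/mol reaction energy at ωB97X-D/6-311+G(d,p)//B3LYP-D3(BJ)/def2-SVP in the gas phase, in electronic energy, between the separate, relaxed molecules of the two sides. The series closes with a -68.4 kcal/mol reaction energy at M06-2X/6-311+G(d,p)//B3LYP-D3(BJ)/def2-SVP in the gas phase, in electronic energy, between the separate, relaxed molecules of the two sides.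

Back to the barrier, and to the question a reader of any single paper has to ask: how far does each figure stand from the one at the level that found the structures? Take the basis-set swap to start with: set against B3LYP-D3(BJ)/def2-SVP, B3LYP-D3(BJ)/6-31G(d)//B3LYP-D3(BJ)/def2-SVP lowers the barrier, counted from the separated molecules, by 1.9 kcal/mol; both barriers are in electronic energy in the gas phase. For the second functional on the original basis set, set against B3LYP-D3(BJ)/def2-SVP, PBE0-D3(BJ)/def2-SVP//B3LYP-D3(BJ)/def2-SVP moves the barrier, counted from the separated molecules, by 0.5 kcal/mol: the two values count as about the same; both barriers are in electronic energy in the gas phase. For the third, set against B3LYP-D3(BJ)/def2-SVP, ωB97X-D/def2-SVP//B3LYP-D3(BJ)/def2-SVP raises the barrier, counted from the separated molecules, by 4.4 kcal/mol; both barriers are in electronic energy in the gas phase. On the third basis set, set against B3LYP-D3(BJ)/def2-SVP, ωB97X-D/6-311+G(d,p)//B3LYP-D3(BJ)/def2-SVP raises the barrier, counted from the separated molecules, by 5.1 kcal/mol; both barriers are in electronic energy in the gas phase. Finally, set against B3LYP-D3(BJ)/def2-SVP, M06-2X/6-311+G(d,p)//B3LYP-D3(BJ)/def2-SVP raises the barrier, counted from the separated molecules, by 6.0 kcal/mol; both barriers are in electronic energy in the gas phase.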